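`N#CC[C:9]#[N+:2][S-:6].C[C:1](C)=[CH:4]C=O>>C[C:1]1(C)[C:9](CC#N)=[N:2][S:6][C@H:4]1C=O`

`N#CC[C:9]#[N+:2][S-:6].C[C:1](C)=[CH:4]CC#N>>C[C:1]1(C)[C:9](CC#N)=[N:2][S:6][C@H:4]1CC#N`

As drawn, from left to right, either reaction is a 1,3-dipolar cycloaddition of a nitrile sulfide to an alkene.

Both reactions start from the same nitrile sulfide, a chain of C9, N2 and S6 with a triple bond between C9 and N2, a positive charge on N2 and a negative charge on S6. C9 also carries a cyanomethyl group, which stays untouched throughout. The other partner in both reactions is an alkene with a C1-C4 double bond: C1 holds two methyl groups, and C4 holds one hydrogen and the group that varies. The bond changes are the same in both. C9-C1 forms and S6-C4 forms. C1-C4 drops to a single bond, and C9-N2 goes from a triple bond to a double bond as drawn. No bond breaks outright. The one change sits on C4: the formyl member has a formyl group there, and the cyanomethyl member has a cyanomethyl group there. The varied group is therefore attached directly to a reacting atom, the carbon that picks up the sulfur. Each product contains a five-membered ring of three carbons, one nitrogen and one sulfur. In that ring, C1 keeps its two methyl groups, C9 keeps its cyanomethyl group, and C4 keeps the varied group.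

Which barrier is the lower is said only for gaps over 1.0 kcal/mol; the geometries come from B3LYP-D3(BJ)/def2-SVP for both levels; for either member a barrier is the height above the separated molecules; the numbers compared are electronic energies in the gas phase. The barriers at B3LYP/def2-SVP are 14.0 kcal/mol for the formyl member and 16.4 kcal/mol for the cyanomethyl member: the two lie 2.4 kcal/mol apart, and the formyl member has the lower barrier. The formyl member comes to a barrier of 2.6 kcal/mol at B3LYP-D3(BJ)/def2-SVP, the cyanomethyl member to one of 2.3 kcal/mol; at 0.3 kcal/mol apart the two are too close to call. With the change of level the formyl member's barrier moves by -11.4 kcal/mol and the cyanomethyl member's by -14.1 kcal/mol; the gap between the two, counted as the cyanomethyl member's barrier less the formyl member's, changes from +2.4 kcal/mol to -0.3 kcal/mol, by 2.7 kcal/mol. Across 522 counted pairs of 364 reactions in this class, the median size of a barrier's move is 9.3 kcal/mol, that of a gap's move 0.6 kcal/mol; 1.8 kcal/mol or less holds for eight of ten gaps; 317 of the pairs have a gap that is called at B3LYP/def2-SVP: at B3LYP-D3(BJ)/def2-SVP the order is kept in 227 of these, turned round in 8 and too close to call in 82; this pair is one of those counted. Turning to a further pair of the class, the gap at B3LYP/def2-SVP stands for the gap at B3LYP-D3(BJ)/def2-SVP, give or take 1.8 kcal/mol in eight cases of ten; a barrier by itself moves by 9.3 kcal/mol in the median, at least twice as far as a gap (0.6 kcal/mol); these numbers are on the change of level alone, not on how true either level is. With 2.7 kcal/mol, the move of this pair's gap lies beyond the 1.8 kcal/mol that eight of ten keep; the formyl member has the lower barrier at B3LYP/def2-SVP; at B3LYP-D3(BJ)/def2-SVP the two are too close to call.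

How often such an estimate holds was counted on some computed cases of the class; for further cases it may hold less often.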